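The bonds to make and break can be read straight off the labelled atoms of this reaction: `Cl/[CH:2]=[C:6](\c1ccccc1)[CH+:3][CH:8]=[CH2:4]>>Cl[C@H:2]1[CH2:4][CH+:8][CH:3]=[C:6]1c1ccccc1`. As drawn, from left to right, this step is a 4 pi electrocyclic ring closure of a pentadienyl cation. The one bond to make is C4-C2, between the two ends of the open chain. No bond breaks outright. C4-C8 drops to a single bond, and C6-C2 drops to a single bond as well. The reactant is an open cation whose five-carbon chain runs C2, C6, C3, C8, C4. C4 is a methylene end, double-bonded to C8. C8 carries one hydrogen and is joined to C3. C3 carries one hydrogen and the positive charge as drawn, and it stands between the two double bonds of the chain. C6 carries the phenyl ring and no hydrogen. C2 carries the chlorine and one hydrogen. As drawn, the chlorine and the phenyl ring stand on the same side of the C6-C2 double bond. One reacting end of the chain therefore bears a chlorine, and the other bears hydrogens alone. The phenyl ring sits on the chain carbon next to the chlorine-bearing end, and none of its own bonds stands among those that change. In the product, the new C4-C2 bond closes a five-membered carbon ring. C2 is now a stereocentre bearing chlorine and hydrogen, C4 is a ring methylene, the positive charge is drawn on C8, and the ring's double bond joins C3 and C6. Both barriers are electronic energies in the gas phase, counted from the reactant at its lowest located minimum, on geometries from B3LYP-D3(BJ)/def2-SVP. From B3LYP/def2-SVP to B3LYP-D3(BJ)/def2-SVP this step's barrier goes from 10.8 kcal/mol to 9.4 kcal/mol: by -1.4 kcal/mol. Its class, 87 steps computed alike, has a median of -1.2 kcal/mol for that change, with eight of ten from -2.3 kcal/mol to -0.2 kcal/mol: this step lies inside that span. In eight of ten or more of these steps the class's median, added to the barrier at B3LYP/def2-SVP, gave the barrier at B3LYP-D3(BJ)/def2-SVP to within 1.1 kcal/mol: on a next step of the class computed alike allow for that much. On this step itself 10.8 kcal/mol with the median added gives 9.6 kcal/mol, 0.2 kcal/mol from the 9.4 kcal/mol at B3LYP-D3(BJ)/def2-SVP: within that allowance; with nothing added the two barriers lie 1.4 kcal/mol apart; this step is itself among the 87 steps counted.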